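The bonds at issue in `c1(ccc(CC)[c:7]c1OC[CH:1]=[CH2:4])/C(=N/O)c1ccc(cc1)F>>c1cc(ccc1F)/C(=N\O)c1c2OC[C@@H:1]([CH2:4])[c:7]2c(CC)cc1` are C1-C7 and C4-C1. C1-C7 forms, C4-C1 turns into a single bond, and no bond is drawn as breaking. As drawn, the step is an attack of an aryl radical on an allyl group that makes a five-membered ring. C7 is the ring carbon that carries the unpaired electron as drawn; its ring neighbours are the carbon bearing the ethyl group and the carbon bearing the allyl ether oxygen. The oxime carbon with its fluorophenyl ring stands on the other side of that oxygen-bearing carbon. C1 is the inner alkene carbon of the allyl group, and C4 is its terminal methylene. The new ring is made of C7, C1, the methylene bound to oxygen, the oxygen and the aromatic carbon bearing it. In the product, C4 is a methylene carbon carrying the unpaired electron outside that ring, and C1 bears a hydrogen and is a stereocentre. How close are C1 and C7 in the transition structure, and how much has the double bond between C4 and C1 stretched there? The calculation gives C1-C7 of length 2.32 Å in the transition state and C4-C1 at 1.34 Å at the saddle point. The reference for that double bond is C4-C1 at 1.32 Å at the path's reactant end. Against these stand C1-C7 at 1.53 Å at the end of the path and C4-C1 at 1.48 Å at the product end of the path. How high is the barrier to this closure, and where does the step finish? For the energies, the measure is gas-phase electronic energy, from the minimum on the reactant side. Behind both energies and geometries stands a neural network potential named OrbMol v2. The ring closure has a 2.7 kcal/mol barrier. For the whole step the calculation finds a -33.7 kcal/mol reaction energy from start to end of the path. The path was followed from one initial conformer. The potential approximates ωB97M-V with def2-TZVPD.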